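`COC(=O)OC[C@@:3]1([Cl:4])[N:5]=[N:6]1`

The reacting carbon C3 bears a chlorine, Cl4, and a methylene group that leads through one oxygen to a methyl carbonate, and its other two bonds go to N5 and N6: `COC(=O)OC[C@@:3]1([Cl:4])[N:5]=[N:6]1>>COC(=O)OC[C:3][Cl:4].[N:5]#[N:6]`. As drawn, from left to right, this step is a loss of dinitrogen from a diazirine to a carbene.

The left side is one molecule, `COC(=O)OC[C:3]1([Cl:4])[N:5]=[N:6]1`, and it contains a three-membered ring. The atoms of that ring are C3, N5 and N6, and the bond between N5 and N6 is drawn double. Neither nitrogen carries a group of its own. Between C3 and the carbonyl carbon of the carbonate stand the methylene carbon and one oxygen. Two bonds break, C3-N5 and C3-N6, and the ring is gone on the right side. Between atoms that are apart on the left, no new bond appears on the right. The right side holds two molecules. One is the carbene `COC(=O)OC[C:3][Cl:4]`, which has C3 as its carbene centre. C3 has four bonds on the left and two on the right, and it is drawn with no formal charge on either side. N5 and N6 make up the second product, dinitrogen, `N#N`, with a triple bond drawn between them.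

Both reaction energies are differences between the separate, relaxed molecules of the two sides, product side less reactant side; a single level serves throughout, B3LYP-D3(BJ)/def2-SVP in the gas phase, for geometries and harmonic frequencies too; the class is one in which one molecule becomes two. In electronic energy the reaction energy is 11.4 kcal/mol, with zero-point energy 7.2 kcal/mol: this step's correction comes to -4.2 kcal/mol. The correction is a change in zero-point energy, the energy that every vibration keeps even at absolute zero: two molecules made from one have fewer vibrations together than the one had. For the 8,144 computed steps of whatever class in which one molecule becomes two, the largest with 24 non-hydrogen atoms, the middle one of the corrections is -3.8 kcal/mol; four in five stay between -5.0 kcal/mol and -2.4 kcal/mol; so a step of no known class is estimated by its electronic reaction energy less 3.8 kcal/mol, with 1.4 kcal/mol as the margin. In this one class 107 steps are counted: median correction -4.1 kcal/mol, four fifths of them between -4.4 kcal/mol and -3.2 kcal/mol; this step lies inside that range. The finer rule puts the reaction energy with zero-point energy of a further step of the class at its electronic reaction energy less 4.1 kcal/mol, margin 0.9 kcal/mol (how far that range reaches from its median); the two margins come from how far the corrections scatter; the error of the level itself is in neither. This step by the coarser rule: 7.6 kcal/mol, against 7.2 kcal/mol from the calculation, a gap of 0.4 kcal/mol, inside that rule's margin of 1.4 kcal/mol. The class's rule, worked likewise: 11.4 kcal/mol less 4.1 kcal/mol gives 7.3 kcal/mol, 0.1 kcal/mol from the computed 7.2 kcal/mol, inside the class's margin of 0.9 kcal/mol; on this step the class's rule is the closer of the two. This step's electronic reaction energy is better taken from ωB97M-V/def2-TZVP, which on the same geometries gives +5.4 kcal/mol.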